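How far along its path does the saddle point of this step lie, and does the step go with the others of its class?

Let us start with the structures as drawn: `F/[CH:6]=[CH:1]/[CH2:2][SiH3:8]>>F[C@H:6]([CH:1]=[CH2:2])[SiH3:8]`.

In the reactant, the silicon atom Si8 carries three hydrogens and sits on the methylene carbon C2. Next to C2 stands C1, a carbon with one hydrogen, and C1 is doubly bonded to C6, which carries one hydrogen and the fluorine. So silicon sits at one end of a chain of three carbons and fluorine at the other end. The double bond is drawn with the fluorine and C2 on opposite sides of it. Apart from silicon and fluorine, the three carbons bear hydrogens and nothing else.

In the product, C6 bears silicon, fluorine, one hydrogen and C1. Those are four different groups on one carbon, and the structure is drawn as one of its two mirror forms. C1 is doubly bonded to C2, which has become a methylene end with two hydrogens.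

The step drawn here, read from left to right, is a 1,3-silyl shift of an allylsilane.

Now let us go through the bonds one at a time. Si8-C6 forms and Si8-C2 breaks. The silicon atom thus moves from one end of the three-carbon chain to the other, and its three hydrogens stay on it. C2-C1 rises to a double bond, and C1-C6 drops to a single bond. The double bond has therefore shifted by one position along the chain. C1, the middle carbon, keeps its one hydrogen and stays bonded to both of its neighbours, but its double-bond partner changes from one side to the other.

The carbon-fluorine bond stays in place, and every hydrogen stays on its carbon. Silicon starts on a carbon that bears hydrogens alone and ends on the carbon that bears the fluorine. In both structures silicon sits on a carbon next to a double bond.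

A bond's progress is the share made of its change in Wiberg bond order from end to end of the path; the energies, electronic, in the gas phase, at B3LYP-D3(BJ)/def2-SVP, count from the minimum at the reactant end of the path.

55.7 kcal/mol up to the saddle point, +6.7 kcal/mol from end to end of the path.

The saddle point in numbers: Si8-C6 2.29 Å (bond order 0.27) and Si8-C2 2.34 Å (bond order 0.25).

On the mean the two forming and breaking bonds have come 52% of their way at the saddle point; the 45 steps of its class computed alike show a median of 52%, eight of ten between 50% and 54%: this step lies inside that span.

These steps split at their median reaction energy, +4.2 kcal/mol: the less uphill half has its saddle points at a median of 51%, the other half at 53%: in this class the bonds have come less far at the saddle points of the less uphill steps; this step is of the more uphill half.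

Beside two other classes computed alike, from the most downhill on, each with its median reaction energy and the median of how far the bonds have come at its saddle points: a 1,3-dipolar cycloaddition of a nitrile sulfide to an alkyne, 357 steps: -75.0 kcal/mol, 18%; a selenoxide syn elimination, 35 steps: -6.7 kcal/mol, 46%; this step's class, 45 steps: +4.2 kcal/mol, 52%.

Over the steps of this step's class the bond in Si8-C6's place is the further along at the saddle point in 0 of every 100, the one in Si8-C2's place in 100; in 0 the two are level or no call can be made; in this step Si8-C2 is the further along.

A next step of this step's class has 2 points to allow for around the class's median: eight of ten or more of its steps keep within that; less far the less uphill that next step is.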